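At the reactant end of the path stands `[H]/N=C(/N)[C:1](=[C:8]=C)[C-:4]=[NH2+:3]`, an open chain. C1 carries three things: the amidine group, a double bond to C8, and a single bond to C4. C8 is the middle carbon of an allene unit, doubly bonded on its other side to a terminal methylene carbon. C4 is drawn with a negative formal charge and a double bond to N3, which bears two hydrogens and a positive formal charge.

The product is `[H]/N=C(/N)[C:1]1=[C:4]([NH2:3])[C:8]1=C`. C1, C4 and C8 now make a ring of three carbons. The methylene carbon stays outside the ring, still doubly bonded to C8, and the amidine group stays on C1. The formal charges on C4 and N3 are gone, and N3 is an amino group.

What must happen to get from one drawing to the other? C4-C8 forms, and this is the only bond that is new. C4-N3 drops to a single bond. C1-C4 rises to a double bond. C1-C8 drops to a single bond. C4 and C8 are both neighbours of C1, so the reacting atoms close a ring of three atoms at the transition state.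

That leaves several questions. Does the ring close in a single passage, or is there a resting place on the way? Where along the bond changes does the top of the climb lie? How long is C4-C8 there, and how high is the top?

Two conventions are needed to read the path. On the bonds, by bond order is meant the Wiberg bond order in the IAO basis, by charge the IAO charge. On the energies, what follows is electronic energy at B3LYP-D3(BJ)/def2-SVP in the gas phase wherever nothing else is named, with each barrier counted from the minimum at the reactant end of the path.

As for the course of the ring closure, the path runs in one stage.

The next thing to look at is the gap between C4 and C8 near the top of the climb. The calculation finds that at 49% of the stretch of the path in which the bonds change the electronic energy at B3LYP-D3(BJ)/def2-SVP in the gas phase is 11.1 kcal/mol above the minimum at the reactant end of the path, with C4-C8 at 1.91 Å (bond order 0.47).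

Where does the saddle point itself stand? In the calculation, the transition state lies at 48% of the stretch of the path in which the bonds change. Judged by how far the bond changes have come, the transition state is central.

How far along must one go to find the new bond at its midpoint? The calculation finds that C4-C8 is half changed at 54% of the stretch of the path in which the bonds change.

How high is the top? For the ring closure the calculation gives an 11.1 kcal/mol barrier in electronic energy above the minimum at the reactant end of the path at B3LYP-D3(BJ)/def2-SVP in the gas phase. A second energy on the same geometries gives a 14.1 kcal/mol barrier in electronic energy above the minimum at the reactant end of the path at ωB97M-V/def2-TZVP//B3LYP-D3(BJ)/def2-SVP in the gas phase.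

What remains is the product end, where the three-membered ring is closed and the thing to look at is again the distance between C4 and C8 and the energy that goes with it. The calculation finds that at 98% of the stretch of the path in which the bonds change the electronic energy at B3LYP-D3(BJ)/def2-SVP in the gas phase is -6.7 kcal/mol above the minimum at the reactant end of the path, with C4-C8 at 1.52 Å (bond order 0.99).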